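Here is today's case, and you can see all of it in one line: `C[O:3][CH2:2]C.[H]/[N:6]=[CH:4]/C(C)C>>CC(C)[CH:4]([NH:6][CH2:2]C)[O:3]C`. The forecaster thought of a four-center insertion of the imine into the carbon-oxygen bond of the ether. Let us name the players before going on. Partner A is `C[CH2:2][O:3]C`, which bears C2 and O3, and partner B is `[H]/[N:6]=[CH:4]/C(C)C`, which bears C4 and N6. Now read the drawing with me. N6-C2 forms, C4-O3 forms, C2-O3 breaks, and C4-N6 drops to a single bond. So two bonds form and one breaks, and nothing in the drawing carries a formal charge. What ring do the reacting atoms make? They make a ring of four atoms: O3, C2, N6 and C4.

How high should such a step be? You can follow the argument from the structures alone. The forecaster judged that a cyclic alkyl transfer between neutral molecules would be costly. It reasoned that the ether oxygen would be a weak nucleophile toward the imine carbon. It argued that the migrating ethyl carbon would have to pass between a departing oxygen and an arriving nitrogen, and that the ring should keep this passage from reaching the ideal straight line. The forecaster thought the imine nitrogen a reasonable nucleophile toward the saturated carbon, but it judged that this help would be unable to pay for the ring.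

And the transition state? The forecaster pictured C4-O3 as a bond between an oxygen and a carbon becoming tetrahedral. It expected N6-C2 to be somewhat longer than C4-O3, with the ethyl carbon passing through its displacement geometry. It reasoned that bond making and bond breaking would proceed together and that the reaction would be roughly thermoneutral, so the transition state should lie centrally along the path.

Now we turn to the calculation. Before any energy, you need the convention: unless something else is named, an energy here is an electronic energy at ωB97M-V/def2-TZVP on geometries from B3LYP-D3(BJ)/def2-SVP in the gas phase, and a barrier is counted from the complex of the two partners. Starting from the separated molecules, the calculation gives a 69.1 kcal/mol barrier in electronic energy above the separated molecules at B3LYP-D3(BJ)/def2-SVP in the gas phase. The height to judge is a 76.4 kcal/mol barrier in electronic energy above the complex of the two partners at ωB97M-V/def2-TZVP//B3LYP-D3(BJ)/def2-SVP in the gas phase. The blind forecast of 48.0 kcal/mol for the barrier in electronic energy above the complex of the two partners at ωB97M-V/def2-TZVP//B3LYP-D3(BJ)/def2-SVP in the gas phase came out 28.4 kcal/mol too low. How does the whole step balance out? The two ends are linked by a reaction energy in electronic energy between the minima at the two ends of the path at ωB97M-V/def2-TZVP//B3LYP-D3(BJ)/def2-SVP in the gas phase that comes to -17.2 kcal/mol. At this level, the step is more downhill than the roughly thermoneutral reaction that the forecaster expected.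

Where does the energy of the climb go? The electronic distortion energy of partner B at B3LYP-D3(BJ)/def2-SVP in the gas phase, 19.2 kcal/mol, is smaller than that of partner A, 56.3 kcal/mol. Against that stands an electronic interaction energy of -6.3 kcal/mol between the two distorted partners at the transition state at B3LYP-D3(BJ)/def2-SVP in the gas phase.

Now look at the geometry of the saddle point, which has a single imaginary frequency of 626i cm-1. Along the path the bonds change in one stage. Begin with the bond that breaks: the path opens with C2-O3 at 1.42 Å at the reactant end of the path and arrives at C2-O3 at 2.02 Å at the transition state. The optimised structure has N6-C2 at 2.35 Å: the forecast of 2.05 Å for N6-C2 came out 0.30 Å too short. What about the other new bond? The computed geometry has C4-O3 at 1.60 Å. The forecast of 1.95 Å for C4-O3 came out 0.35 Å too long.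

Lengths are one measure, and electrons give you another. You need one more convention here: the bond orders are of Wiberg's kind, in the IAO basis and the charges are IAO charges, at B3LYP-D3(BJ)/def2-SVP. Which way does charge move between the molecules? Partner A has given up 0.15 e of charge at the transition state, and partner B has taken up 0.15 e of charge at the transition state. Take N6, the atom that receives the ethyl carbon. The reactant end has a charge of -0.43 e on N6 at the reactant end of the path, and the saddle point has a charge of -0.61 e on N6 at the transition state.

How far have the bonds come? The bond order of C4-O3 at the transition state, 0.65, is larger than that of N6-C2, 0.38. The other two bonds on our list show C2-O3 with a bond order of 0.41 at the transition state and C4-N6 with a bond order of 1.30. Put on a scale from reactant to product, N6-C2 has covered 38% of the way to its product bond order, C4-O3 has covered 71% of the way to its product bond order, and C2-O3 has covered 58% of the way to its product bond order. The three forming and breaking bonds have made 56% of their change in bond order on average, and the calculation gives a synchronicity of 0.84 at the transition state. The blind forecast that the transition state would be central holds: the transition state is central.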